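`O[C:4](N[CH:1]=[CH2:6])=[O:3]`

C4-C1 and C6-O3 are the bonds that have to form in `O[C:4](N[CH:1]=[CH2:6])=[O:3]>>O[C@:4]12N[C@H:1]1[CH2:6][O:3]2`. The class of this step gathers steps that start from one molecule, drawn from a public data set and recomputed alike, in each of which, as here, a carbon-carbon bond forms, a carbon-oxygen bond forms, a carbon-carbon double bond becomes a single bond and a carbon-oxygen double bond becomes a single bond. The class takes in which changing bonds share an atom and leaves out all else in a structure; in size the members go up to 9 non-hydrogen atoms. The reactant is a carbamic acid with a vinyl group on its nitrogen. C4 is the carboxyl carbon: it carries the hydroxyl group, the double bond to O3 and the nitrogen. That nitrogen bears one hydrogen and links C4 to C1. C1 is the vinyl carbon attached to nitrogen, with one hydrogen and a double bond to C6, and C6 is the methylene end, with two hydrogens. The new C4-C1 bond joins the carboxyl carbon to the nitrogen-bearing vinyl carbon, and the new C6-O3 bond joins the methylene end to the carbonyl oxygen. C1-C6 drops to a single bond, and C4-O3 drops to a single bond. At the saddle point C4, C1, C6 and O3 form a ring of four atoms. The product is a fused bicyclic skeleton of five ring atoms, in which a three-membered ring of C4, the nitrogen and C1 shares the C4-C1 bond with a four-membered ring of C4, C1, C6 and O3. C4 now has four single bonds, to the hydroxyl oxygen, the nitrogen, C1 and O3, and O3 is an ether oxygen between C4 and C6. Both barriers are electronic energies in the gas phase, counted from the minimum at the reactant end of the path, on geometries from B3LYP-D3(BJ)/def2-SVP. This step's barrier reads 90.9 kcal/mol at M06-2X/def2-TZVP and 90.0 kcal/mol at ωB97M-V/def2-TZVP, a move by -0.9 kcal/mol. Among the 118 steps of its class computed alike the median move is -1.8 kcal/mol; between -2.7 kcal/mol and -0.7 kcal/mol lie eight of ten: this step lies inside that span. The rule to carry over to a next step of this class computed alike: barrier at M06-2X/def2-TZVP plus the class's median gives the barrier at ωB97M-V/def2-TZVP, within 1.1 kcal/mol for eight of ten or more of the steps counted. Left as it stands, this step's 90.9 kcal/mol at M06-2X/def2-TZVP lies 0.9 kcal/mol from its barrier at ωB97M-V/def2-TZVP; with the median added the sum reads 89.1 kcal/mol and misses by 0.9 kcal/mol: within the allowance. This step is one of the 118 steps counted.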